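Which bonds have to be made and broken in `O=[C:1]1[CH:9]=[C:2](c2ccoc2)[C@H:5]1F>>O=[C:1]=[CH:9]/[C:2](c1ccoc1)=[CH:5]/F`? One bond breaks: C1-C5, the ring bond between the carbonyl carbon C1 and the fluorine-bearing carbon C5. C1-C9 rises to a double bond and C2-C5 rises to a double bond, while C9-C2 drops to a single bond. The four-membered ring of the reactant is gone in the product, and the five-membered oxygen ring stays on C2.

The step drawn here, read from left to right, is an electrocyclic ring opening of a cyclobutenone to a vinylketene.

A sceptic asks next what any energy for this step rests on. The saddle point and the minima on both sides were optimised at B3LYP-D3(BJ)/def2-SVP, in gas phase. Every other level here is a single point on those geometries. Three things have to be known. How high is the barrier at the level of the geometries? What energy separates the two sides? How far do both numbers differ at each other level?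

Energies are given in electronic energy at B3LYP-D3(BJ)/def2-SVP in the gas phase, unless something else is named, and a barrier is counted from the reactant at its lowest located minimum. For the first question, the calculation finds a barrier of 22.3 kcal/mol in electronic energy above the reactant at its lowest located minimum at B3LYP-D3(BJ)/def2-SVP in the gas phase. For the second, the step comes with a reaction energy of -0.2 kcal/mol in electronic energy between the separate, relaxed molecules of the two sides at B3LYP-D3(BJ)/def2-SVP in the gas phase.

Now the single points. The one that carries the same functional name as the geometries' level comes first, and it returns a barrier of 23.3 kcal/mol in electronic energy above the reactant at its lowest located minimum at B3LYP/6-31G(d)//B3LYP-D3(BJ)/def2-SVP in the gas phase. Beside it stands a reaction energy of 2.8 kcal/mol in electronic energy between the separate, relaxed molecules of the two sides at B3LYP/6-31G(d)//B3LYP-D3(BJ)/def2-SVP in the gas phase.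

What of a different functional with the basis set of the geometries? Here the step has a barrier of 25.1 kcal/mol in electronic energy above the reactant at its lowest located minimum at PBE0-D3(BJ)/def2-SVP//B3LYP-D3(BJ)/def2-SVP in the gas phase. In electronic energy in the gas phase, the change from B3LYP-D3(BJ)/def2-SVP to PBE0-D3(BJ)/def2-SVP//B3LYP-D3(BJ)/def2-SVP raises the barrier, counted from the reactant at its lowest located minimum, by 2.8 kcal/mol. For the two sides, the calculation has a reaction energy of 4.1 kcal/mol in electronic energy between the separate, relaxed molecules of the two sides at PBE0-D3(BJ)/def2-SVP//B3LYP-D3(BJ)/def2-SVP in the gas phase.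

Two functional names remain, and one of them comes with two basis sets. What does ωB97M-V/def2-TZVP return? The answer is a barrier of 26.2 kcal/mol in electronic energy above the reactant at its lowest located minimum at ωB97M-V/def2-TZVP//B3LYP-D3(BJ)/def2-SVP in the gas phase. In electronic energy in the gas phase, the change from B3LYP-D3(BJ)/def2-SVP to ωB97M-V/def2-TZVP//B3LYP-D3(BJ)/def2-SVP raises the barrier, counted from the reactant at its lowest located minimum, by 3.9 kcal/mol. The two sides stand at a reaction energy of 2.8 kcal/mol in electronic energy between the separate, relaxed molecules of the two sides at ωB97M-V/def2-TZVP//B3LYP-D3(BJ)/def2-SVP in the gas phase.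

The last name is taken one basis set after the other. The first of the pair brings a barrier of 26.8 kcal/mol in electronic energy above the reactant at its lowest located minimum at ωB97X-D/def2-TZVP//B3LYP-D3(BJ)/def2-SVP in the gas phase. In electronic energy in the gas phase, the change from B3LYP-D3(BJ)/def2-SVP to ωB97X-D/def2-TZVP//B3LYP-D3(BJ)/def2-SVP raises the barrier, counted from the reactant at its lowest located minimum, by 4.5 kcal/mol. With it goes a reaction energy of 3.7 kcal/mol in electronic energy between the separate, relaxed molecules of the two sides at ωB97X-D/def2-TZVP//B3LYP-D3(BJ)/def2-SVP in the gas phase.

The second of the pair brings a barrier of 27.3 kcal/mol in electronic energy above the reactant at its lowest located minimum at ωB97X-D/6-311+G(d,p)//B3LYP-D3(BJ)/def2-SVP in the gas phase. With it goes a reaction energy of 4.6 kcal/mol in electronic energy between the separate, relaxed molecules of the two sides at ωB97X-D/6-311+G(d,p)//B3LYP-D3(BJ)/def2-SVP in the gas phase. In electronic energy in the gas phase, the change from B3LYP-D3(BJ)/def2-SVP to ωB97X-D/6-311+G(d,p)//B3LYP-D3(BJ)/def2-SVP raises the barrier, counted from the reactant at its lowest located minimum, by 4.9 kcal/mol.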